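Look at the drawing together with me: `n1c(N)c2c([n:4]c1)n(ccc2=O)-c1ccc(cc1)N.[Br:7][CH2:1]C=C>>C=C[CH2:1][n+:4]1cnc(c2c(=O)ccn(-c3ccc(N)cc3)c21)N.[Br-:7]`. What sits at the reacting atoms? On the left, N4 is a ring nitrogen with two ring neighbours: a carbon bearing hydrogen and a fusion carbon. That fusion carbon also bears the second ring's nitrogen, the one carrying the aminophenyl group. Across the ring from N4, a carbon bears an amino group. In the allyl bromide, C1 is a methylene carbon with Br7 on one side and a vinyl group on the other. And what changes? N4-C1 forms and C1-Br7 breaks. In the product, N4 carries a positive charge and Br7 stands alone as bromide. The step is a substitution of halide by the ring nitrogen of a pyridine-type ring.

How high is the barrier of this step? And does it have one value, or several? Before any number, here is our convention: barriers start from the separated molecules, in gas-phase electronic energy, where nothing else is named. Behind both geometries and energies stands a neural network potential named OrbMol v2.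

So, how high? The computation returns a barrier of 25.2 kcal/mol in electronic energy above the separate molecules. Now keep the same saddle point and change the kind of energy. In the treatment of low modes after Grimme, each vibration's entropy lies between that of a harmonic oscillator and that of a free rotor, the softer the vibration the closer to the rotor, while zero-point energy and enthalpy stay harmonic. With that treatment you get a barrier of 39.8 kcal/mol in free energy (Grimme's treatment of low modes, 1 atm and 298 K) above the isolated molecules. On the scale of free energy, the barrier from the separated molecules stands 14.6 kcal/mol higher than in electronic energy. The path was traced from one starting conformer.

Does the zero of the count matter as well? Move it, and you read a barrier of 34.4 kcal/mol in electronic energy above the two partners' complex. The electronic barrier is 9.2 kcal/mol higher from the complex of both partners than from the separated molecules. The free energy has its counterpart here, a barrier of 35.4 kcal/mol in free energy above the complex of the two partners. The potential imitates ωB97M-V with def2-TZVPD.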